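Bonds to make and break in `C[S@:1](=[O:4])[S:3][CH2:5]Cc1ccccc1>>C[S:1][OH:4].c1ccc(C[CH:5]=[S:3])cc1`: H5-O4 forms, H5-C5 breaks and S3-S1 breaks. C5-S3 rises to a double bond, and S1-O4 drops to a single bond. Reading the drawing atom by atom: H5 leaves C5 and ends up on O4, S1 keeps its methyl group and its oxygen, and the benzyl group stays on C5. One molecule goes in and two come out, `CSO` and `S=CCc1ccccc1`. As drawn, from left to right, this step is a syn elimination of a thiosulfinate over five centres, giving a thiocarbonyl compound and a sulfenic acid.

At the saddle point the reacting atoms H5, O4, S1, S3 and C5 form a ring of five atoms. Note on structures: the saddle point and the minima on both sides were optimised at B3LYP-D3(BJ)/def2-SVP, and every other level below is a single point on those structures.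

Open questions for later me. How high is the saddle point above the thiosulfinate? What is the reaction energy between the separate molecules? And how far does each number differ from level to level?

The level is B3LYP-D3(BJ)/def2-SVP in the gas phase and the energies are given in electronic energy, unless something else is named; a barrier is counted from the reactant at its lowest located minimum. On the geometry's own level, the calculation gives a barrier of 17.9 kcal/mol in electronic energy above the reactant at its lowest located minimum at B3LYP-D3(BJ)/def2-SVP in the gas phase. For the two sides of the reaction, write down a reaction energy in electronic energy between the separate, relaxed molecules of the two sides at B3LYP-D3(BJ)/def2-SVP in the gas phase that comes to 19.0 kcal/mol. Each shift in these notes is counted against this pair of numbers.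

Now the single points, one name after another, with the basis sets in turn under each name. Start with B3LYP/def2-SVP. This single point yields a barrier of 15.9 kcal/mol in electronic energy above the reactant at its lowest located minimum at B3LYP/def2-SVP//B3LYP-D3(BJ)/def2-SVP in the gas phase. Beside it goes a reaction energy in electronic energy between the separate, relaxed molecules of the two sides at B3LYP/def2-SVP//B3LYP-D3(BJ)/def2-SVP in the gas phase that comes to 8.8 kcal/mol. And the shift? Set against B3LYP-D3(BJ)/def2-SVP, B3LYP/def2-SVP//B3LYP-D3(BJ)/def2-SVP lowers the barrier, counted from the reactant at its lowest located minimum, by 2.0 kcal/mol, both in electronic energy in the gas phase.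

Next, the other basis set under that name, B3LYP/6-31G(d). Here the calculation arrives at a barrier of 19.9 kcal/mol in electronic energy above the reactant at its lowest located minimum at B3LYP/6-31G(d)//B3LYP-D3(BJ)/def2-SVP in the gas phase. The two sides come out with a reaction energy in electronic energy between the separate, relaxed molecules of the two sides at B3LYP/6-31G(d)//B3LYP-D3(BJ)/def2-SVP in the gas phase that comes to 9.6 kcal/mol. Shift for this one: set against B3LYP-D3(BJ)/def2-SVP, B3LYP/6-31G(d)//B3LYP-D3(BJ)/def2-SVP raises the barrier, counted from the reactant at its lowest located minimum, by 2.0 kcal/mol, both in electronic energy in the gas phase.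

Then the second name, beginning with ωB97X-D/6-311+G(d,p). Computed on the same structures, the saddle point stands at a barrier of 23.7 kcal/mol in electronic energy above the reactant at its lowest located minimum at ωB97X-D/6-311+G(d,p)//B3LYP-D3(BJ)/def2-SVP in the gas phase. For the two sides I note a reaction energy in electronic energy between the separate, relaxed molecules of the two sides at ωB97X-D/6-311+G(d,p)//B3LYP-D3(BJ)/def2-SVP in the gas phase that comes to 12.5 kcal/mol. What is the shift here? Set against B3LYP-D3(BJ)/def2-SVP, ωB97X-D/6-311+G(d,p)//B3LYP-D3(BJ)/def2-SVP raises the barrier, counted from the reactant at its lowest located minimum, by 5.8 kcal/mol, both in electronic energy in the gas phase.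

Last comes the other basis set under the second name. This single point yields a barrier of 29.3 kcal/mol in electronic energy above the reactant at its lowest located minimum at ωB97X-D/def2-TZVP//B3LYP-D3(BJ)/def2-SVP in the gas phase. On the two sides there is a reaction energy in electronic energy between the separate, relaxed molecules of the two sides at ωB97X-D/def2-TZVP//B3LYP-D3(BJ)/def2-SVP in the gas phase that comes to 22.3 kcal/mol. And the shift for this final level? Set against B3LYP-D3(BJ)/def2-SVP, ωB97X-D/def2-TZVP//B3LYP-D3(BJ)/def2-SVP raises the barrier, counted from the reactant at its lowest located minimum, by 11.4 kcal/mol, both in electronic energy in the gas phase.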